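How far along its path does the saddle point of this step lie, and where does that place the step among the other steps of its class?

At the reactant end of the path, before any bond has started to change, the molecule is a formamide whose nitrogen carries a silyl group, and the change to follow is `C[N:8]([CH:6]=[O:4])[SiH:1](C)C>>C/[N:8]=[CH:6]/[O:4][SiH:1](C)C`. The step drawn here, read from left to right, is a 1,3-shift of a silyl group from nitrogen to oxygen.

Take the reactant atom by atom. Four atoms carry labels: Si1, N8, C6 and O4. They make up an open chain, with O4 on C6, C6 on N8 and N8 on Si1. N8 is the amide nitrogen, and besides its bonds to C6 and Si1 it bears one methyl group, which gives it three neighbours. C6 is the formyl carbon: it bears one hydrogen, a double bond to O4 and a single bond to N8. O4 is a terminal oxygen, bonded to C6 alone. Si1 bears one hydrogen and two methyl groups, and its fourth bond goes to N8.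

Now the bonds. Si1-O4 forms, a new bond between the silicon and the oxygen at the other end of the chain. Si1-N8 breaks, so the silicon ends up on the oxygen. In the same step C6-O4 drops to a single bond and N8-C6 rises to a double bond. N8-C6 and C6-O4 are drawn as bonds in both structures, and what differs between the two ends is their order.

The product is therefore a silyl imidate. In it O4 bears the silyl group and C6, C6 keeps its hydrogen and has its double bond to N8, and N8 keeps its methyl group and has two neighbours. The silicon moves with its hydrogen and its two methyl groups, and these three groups stay bonded to it as drawn. The two bonds to follow along the path are the two at the silicon, Si1-O4 and Si1-N8.

Counted from the minimum at the reactant end of the path, the energies are electronic, at B3LYP-D3(BJ)/def2-SVP in the gas phase; how far a bond has come is measured by the share made of its change in Wiberg bond order from end to end of the path. The barrier comes to 18.9 kcal/mol, the reaction energy to +3.7 kcal/mol. The saddle point in numbers: Si1-O4 2.00 Å (bond order 0.41) and Si1-N8 2.04 Å (bond order 0.45). There the two forming and breaking bonds have come 49% of their way on the mean; in its class, 162 steps computed alike, the median is 52% and eight of ten lie between 48% and 54%: this step lies at the lower edge of that span, within a point of its end. Cut in two at their median reaction energy, +4.6 kcal/mol, these steps part so: the less uphill half has its saddle points at a median of 50%, the other half at 53%: 3 points apart, the less uphill half the less far along, but step by step the tie is weak (a correlation of +0.47 between reaction energy and progress; under +0.50): in this class the two halves do not part clearly; this step is of the less uphill half. The 167 classes computed alike, cut in three by their median reaction energies: in the most downhill third (-107.9 kcal/mol to -35.0 kcal/mol) the classes' saddle points lie at a median of 26%, in the middle third at 39%, in the third at the uphill end (-7.8 kcal/mol to +38.4 kcal/mol) at 51%; this step's class, at +4.6 kcal/mol, is of the last third; for related steps textbooks know this direction, the more downhill the earlier the saddle point, as the Hammond postulate. In this step's class the bonds have come within 4 points of the class's median in eight of ten or more of the steps: so much to allow for on a next step of the class.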